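Two methoxy groups sit on one carbon, and a ring ester has its carbonyl right next to a carbon-carbon double bond: `C[O:1][C:4][O:3]C.O=C1OC[CH:9]=[CH:5]1>>C[O:1][C@@:4]1([O:3]C)[C@H:5]2C(=O)OC[C@@H:9]12`.

The step drawn here, read from left to right, is an addition of a singlet carbene to an alkene (cyclopropanation).

Two molecules stand on the left. One is the carbene `C[O:1][C:4][O:3]C`, whose carbon C4 carries the oxygens O1 and O3 and no hydrogen, with a methyl group on each oxygen. The other is `O=C1[CH:5]=[CH:9]CO1`, a cyclic ester whose five-membered ring holds four carbons and one oxygen. C5 and C9 are the two ends of its double bond, and each carries one hydrogen. C5 is bonded to the carbonyl carbon, and C9 to a methylene group that is bonded to the ring oxygen.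

One molecule stands on the right, `COC1(OC)[C@@H]2COC(=O)[C@@H]21`. Two bonds form, C4-C5 and C4-C9, and C5-C9 drops to a single bond. The product has a three-membered ring of carbons that shares one bond with the five-membered ring. C4 now has four neighbours, O1, O3, C5 and C9.

The geometries come from B3LYP-D3(BJ)/def2-SVP and stay the same at both levels; by reaction energy is meant the difference between the separate, relaxed molecules of the two sides; all energies are electronic energies in the gas phase. This step's reaction energy is -39.4 kcal/mol at B3LYP-D3(BJ)/def2-SVP and -36.0 kcal/mol at ωB97M-V/def2-TZVP, a shift of +3.4 kcal/mol. Over 134 counted steps of this class, shifts run from +3.1 kcal/mol to +5.7 kcal/mol in eight cases of ten, with a median of +5.1 kcal/mol; this step is among those counted and lies inside that span. On a further step of the class, the estimate of the reaction energy at ωB97M-V/def2-TZVP is the value at B3LYP-D3(BJ)/def2-SVP plus 5.1 kcal/mol, usually to within 2.0 kcal/mol, as far as that span reaches from the median; what the margin covers is the shift's spread among the counted steps, not the error of either level. This step by the rule: -39.4 kcal/mol plus 5.1 kcal/mol comes to -34.3 kcal/mol; the value computed at ωB97M-V/def2-TZVP is -36.0 kcal/mol; the two values lie 1.7 kcal/mol apart, inside the margin.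

How often such an estimate holds was counted on some computed cases of the class; for further cases it may hold less often.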